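`CO[B:8](OC)[CH2:1]/[CH:6]=[CH:3]/C(C)=O`

Two bonds to boron define this case: B8-C3 has to form and B8-C1 has to break, in the reaction `CO[B:8](OC)[CH2:1]/[CH:6]=[CH:3]/C(C)=O>>CO[B:8](OC)[C@@H:3](C(C)=O)[CH:6]=[CH2:1]`. As drawn, from left to right, this step is a 1,3-borotropic shift of an allylboron compound.

The reactant `CO[B:8]([CH2:1]/[CH:6]=[CH:3]/C(C)=O)OC` is an open-chain molecule with one boron atom, B8. That atom carries two methoxy groups, each joined through its oxygen, and its third bond goes to C1, a methylene carbon. C1 is joined to C6, and C6 is joined by a double bond to C3, so the boron stands on the allylic position of the chain. C6 and C3 each bear one hydrogen. C3 also bears an acetyl group, attached through its carbonyl carbon, so the carbon-carbon double bond and the ketone carbonyl are conjugated as drawn. The molecule holds no ring, the boron is three-coordinate, and no atom carries a formal charge.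

Between reactant and product, B8 exchanges one carbon partner for another, at the two ends of the three-carbon unit C1, C6, C3. In the same step, C1-C6 rises to a double bond and C6-C3 drops to a single bond. The methoxy groups on B8 and the bonds within the acetyl group are drawn unchanged on both sides.

The product `[CH2:1]=[CH:6][C@@H:3]([B:8](OC)OC)C(C)=O` is an isomer of the reactant. C3 is now a stereocentre, bearing B8, the acetyl group, C6 and one hydrogen. C1, now free of boron, is the terminal methylene of a vinyl group on C3, and C3 separates the new double bond from the ketone carbonyl.

Barriers from the reactant at its lowest located minimum, in electronic energy, in the gas phase, on geometries optimised at B3LYP-D3(BJ)/def2-SVP. 37.0 kcal/mol at B3LYP-D3(BJ)/def2-SVP, 36.4 kcal/mol at ωB97M-V/def2-TZVP: this step's barrier moves by -0.6 kcal/mol between the two. For that change the class's median is -1.5 kcal/mol over 87 steps computed alike; eight of ten lie between -2.9 kcal/mol and -0.6 kcal/mol; this step lies at the upper edge of that span. What to allow for on a next step of this class computed alike: 1.4 kcal/mol around the barrier at B3LYP-D3(BJ)/def2-SVP with the class's median added, as in eight of ten or more of these steps. On this step itself 37.0 kcal/mol with the median added gives 35.5 kcal/mol, 0.9 kcal/mol from the 36.4 kcal/mol at ωB97M-V/def2-TZVP: within that allowance; with nothing added the two barriers lie 0.6 kcal/mol apart; this step is itself among the 87 steps counted.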